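We start from what sits on the reacting atoms in `CC(C)(Br)[C:8]#[CH:5].C[BH:6]C>>CC(C)(Br)/[CH:8]=[CH:5]/[B:6](C)C`. C5 is the terminal alkyne carbon and carries one hydrogen. C8, its partner in the triple bond, carries a carbon that bears the bromine and two methyl groups. B6 carries two methyl groups and H6. Reading across the arrow on our board, C5-B6 forms, C8-H6 forms and B6-H6 breaks, and the triple bond between C5 and C8 is drawn double on the right.

As drawn, from left to right, this step is a hydroboration of an alkyne by a free monomeric borane, boron and hydrogen adding to one side over four centres.

Before any calculation, what would we expect from these structures? The forecaster reasoned that boron would engage the pi system through its empty orbital. It reasoned that the C5-B6 interaction would develop ahead of the hydride transfer. One would expect a single stage with no intermediate. The forecaster pictured the hydride shift completing on the far side of the transition state. The forecaster judged that weak stabilization of boron by its two methyl groups and an unactivated terminal alkyne would leave a real barrier. It argued that the exchange of bonds would be strongly exothermic, and it expected the transition state to lie early.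

Now we walk the path, and we agree on two conventions for the board. Energies are given in electronic energy at B3LYP-D3(BJ)/def2-SVP in the gas phase, unless something else is named, and a barrier is counted from the complex of the two partners. The charges are IAO charges and the bond orders are of Wiberg's kind, in the IAO basis.

We keep our eyes on B6 and H6, and on the atoms they reach for, C5 and C8. 25% into the stretch of the path in which the bonds change, the electronic energy at B3LYP-D3(BJ)/def2-SVP in the gas phase stands at 4.5 kcal/mol above the complex of the two partners; C5-B6 is 1.88 Å long (bond order 0.43), C8-H6 is 2.11 Å long (0.04), B6-H6 is 1.23 Å long (0.86).

How high is the pass? The calculation gives a barrier of 5.1 kcal/mol in electronic energy above the complex of the two partners at ωB97M-V/def2-TZVP//B3LYP-D3(BJ)/def2-SVP in the gas phase. On the path itself we have a barrier of 4.7 kcal/mol in electronic energy above the complex of the two partners at B3LYP-D3(BJ)/def2-SVP in the gas phase. The blind forecast of 11.0 kcal/mol for the barrier in electronic energy above the complex of the two partners at B3LYP-D3(BJ)/def2-SVP in the gas phase was 6.3 kcal/mol too high.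

Where does the transition state lie? The transition state comes at 32% of the stretch of the path in which the bonds change. As for its character, the blind forecast that the transition state would be early holds: the three forming and breaking bonds have made 26% of their change in bond order at the transition state, on average: by that measure (under 40% early, over 60% late) it is early; where it lies on the way, in per cent of the stretch, is another measure. At the transition state, C8-H6 is less advanced than C5-B6. C5-B6 is further along than B6-H6 at the transition state.

Do the bonds change together or one after the other? The blind forecast that C5-B6 would change before C8-H6 along the path has the numbers leaning for it: they put C5-B6 ahead, though not by enough on every measure for a firm call.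

At what point does each of the three bonds reach its midpoint? C5-B6 reaches half of its change at 32% of the stretch of the path in which the bonds change; C8-H6 reaches half of its change at 45% of that stretch; B6-H6 reaches half of its change at 43% of that stretch.

Next we turn to the two bonds at H6, which are C8-H6 and B6-H6. 50% into the stretch of the path in which the bonds change, the electronic energy at B3LYP-D3(BJ)/def2-SVP in the gas phase stands at 7.1 kcal/mol below the complex of the two partners; C5-B6 is 1.61 Å long (bond order 0.86), C8-H6 is 1.22 Å long (0.59), B6-H6 is 1.45 Å long (0.29).

At 50% of that stretch the path is not yet at its end: the energy there lies 42.9 kcal/mol above the minimum at the product end of the path. The step as a whole carries a -50.0 kcal/mol reaction energy in electronic energy between the minima at the two ends of the path at B3LYP-D3(BJ)/def2-SVP in the gas phase.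

How many stages does the path have? The blind forecast that the path would run in one stage holds: the path has a single stage.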